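Student: Looking at `CC(=O)[C:3]1=[CH:11][C@@H:4]2[C:6](=O)[O:1][C@@:7]1(c1ccccc1)[CH:9]=[CH:5]2>>O=[C:6]=[O:1].CC(=O)[c:3]1[c:7](-c2ccccc2)[cH:9][cH:5][cH:4][cH:11]1`, which bonds have to be made, which have to be broken, and between which atoms?

Tutor: Two bonds have to break, C4-C6 and C7-O1, and every other change falls on atoms that are already bonded to each other. The step drawn here, read from left to right, is a retro-Diels-Alder loss of carbon dioxide from the bicyclic adduct of a 2-pyrone and an alkyne.

Take the left side. The reactant is one bicyclic molecule. A ring of six carbons runs through C3, C11, C4, C5, C9 and C7, and it is drawn with two double bonds, C3-C11 and C5-C9. Across this ring, between C4 and C7, lies a bridge of two atoms, an ester link: the carbonyl carbon C6 is bound to C4, and the ring oxygen O1 joins C6 to C7. C4 carries a hydrogen, C7 carries a phenyl group, and C3, next to C7, carries an acetyl group.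

The right side holds two molecules. C6 and O1 end up in carbon dioxide, where O1-C6 rises to a double bond beside the carbonyl bond that C6 had from the start. The six ring carbons end up in a benzene ring. In that ring C4-C5, C4-C11, C7-C9 and C3-C7, all drawn single on the left, each gain double-bond character, while C3-C11 and C5-C9 become ring bonds of the same kind. C4 and C7, the two stereocentres of the reactant, are ring carbons of the benzene ring on the right, where neither molecule has a stereocentre.

Geometries, harmonic frequencies and energies are all computed at B3LYP-D3(BJ)/def2-SVP in the gas phase; the two reaction energies told here are taken between the separate, relaxed molecules of the two sides, as the product side's energy less the reactant side's; in this class one molecule becomes two; free energies are for ideal gases at 298.15 K, each species at 1 atm. This step's reaction energy: -48.8 kcal/mol in electronic energy, -62.3 kcal/mol in free energy; the correction is -13.5 kcal/mol. -12.9 kcal/mol is the entropy term by itself: splitting one molecule into two trades vibration for translation and rotation; the rest of the correction, -0.6 kcal/mol, is zero-point energy and thermal enthalpy. Over all 8,144 computed steps in which one molecule becomes two, whatever their class, none larger than 24 non-hydrogen atoms, -15.1 kcal/mol is the median correction, and from -17.1 kcal/mol to -13.3 kcal/mol lie four in five; where no class is known, take 15.1 kcal/mol off the electronic reaction energy and keep a margin of 2.0 kcal/mol. That margin comes from the steps counted, most of which lose a small molecule, and does not hold for every class: many steps that split a molecule take off about 18 kcal/mol. Set apart as this class, 367 counted steps show a median correction of -13.5 kcal/mol, with -14.4 kcal/mol to -12.9 kcal/mol for four in five; this step's own correction lies inside that range. To estimate the reaction energy in free energy of a further step of this class, take 13.5 kcal/mol off its electronic reaction energy and allow 0.9 kcal/mol, as far as that range reaches from the median; it is the correction's spread that the margin measures: how accurate the reaction energy is at this level is another matter. For this step the coarser estimate is -63.9 kcal/mol, the computed value -62.3 kcal/mol: 1.6 kcal/mol away, inside the coarser rule's margin of 2.0 kcal/mol. The class's rule on this step: -48.8 kcal/mol less 13.5 kcal/mol gives -62.3 kcal/mol, which is the computed value to the tenth; on this step the class's rule is the closer of the two.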